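`CC(=O)[C:9](C)=[N+:2]=[N-:5].C[C:3](C)=[S:8]`

Two bonds have to be made, C9-S8 and N5-C3, in the step `CC(=O)[C:9](C)=[N+:2]=[N-:5].C[C:3](C)=[S:8]>>CC(=O)[C@@:9]1(C)[N:2]=[N:5][C:3](C)(C)[S:8]1`. The step drawn here, read from left to right, is a 1,3-dipolar cycloaddition of a diazo compound to a thiocarbonyl group. As drawn, C9-N2 drops to a single bond, and so does S8-C3.

Take the diazo compound `CC(=O)[C:9](C)=[N+:2]=[N-:5]`. C9 carries a methyl group and an acetyl group and is joined to N2, and N5 sits at the open end of the chain C9, N2, N5. As drawn, N2 has a formal plus charge and N5 a formal minus charge. The thiocarbonyl compound `C[C:3](C)=[S:8]` has two methyl groups on C3 and a double bond from C3 to S8. The product `CC(=O)[C@@:9]1(C)[N:2]=[N:5][C:3](C)(C)[S:8]1` joins these atoms into a five-membered ring running C9, N2, N5, C3, S8 and back to C9. The formal charges are gone in that drawing. S8 now links C9 and C3, and N2-N5 is drawn double on both sides of the arrow. C9 and C3 each carry four single bonds, and the acetyl group and the methyl groups come through unchanged as drawn.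

For someone about to mix these two, what matters is what the climb looks like. Here the level is B3LYP-D3(BJ)/def2-SVP in the gas phase, energies are told in electronic energy and a barrier is measured from the complex of the two partners, save where something else is named. By bond order is meant the Wiberg bond order in the IAO basis, by charge the IAO charge. The atoms to watch on the way are C9 and S8, and N5 and C3. 26% into the stretch of the path in which the bonds change, the electronic energy at B3LYP-D3(BJ)/def2-SVP in the gas phase stands at 11.1 kcal/mol above the complex of the two partners; C9-S8 is 2.66 Å long (bond order 0.12), N5-C3 is 2.39 Å long (0.15).

Where does the transition state lie? The transition state is reached at 47% of the stretch of the path in which the bonds change. How high does the climb go? The calculation gives a 14.3 kcal/mol barrier above the complex of the two partners, in electronic energy at B3LYP-D3(BJ)/def2-SVP in the gas phase. Beside it stands a 15.4 kcal/mol barrier above the complex of the two partners, in electronic energy at ωB97M-V/def2-TZVP//B3LYP-D3(BJ)/def2-SVP in the gas phase.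

How far have the two forming bonds come at the transition state? At the transition state the two forming bonds stand, on average, at 35% of their change in bond order; under 40% counts as early and over 60% as late, so it is early; the per cent of the stretch measures something else, the place on the way. At the transition state the reacting atoms form a ring of five atoms, and the carbonyl group on C9 stands s-cis, its oxygen on the same side of its bond to C9 as the double bond C9-N2. Along the path the bonds change in one stage.

Further on, the atoms to look at are again C9 and S8, and N5 and C3. 99% into the stretch of the path in which the bonds change, the electronic energy at B3LYP-D3(BJ)/def2-SVP in the gas phase stands at 8.7 kcal/mol below the complex of the two partners; C9-S8 is 1.99 Å long (bond order 0.86), N5-C3 is 1.52 Å long (0.94). At 99% of that stretch the path is not yet at its end: the energy there lies 3.6 kcal/mol above the minimum at the product end of the path. The step comes out with a -12.3 kcal/mol reaction energy between the minima at the two ends of the path, in electronic energy at B3LYP-D3(BJ)/def2-SVP in the gas phase. On the same geometries the more reliable ωB97M-V/def2-TZVP gives this step a reaction energy of -20.8 kcal/mol.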